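Here is the case on the board, the same drawing the forecaster saw: `[NH2+:3](CCC)[C@](OCC(F)(F)F)([O-:9])c1cn2c(ccc(-c3ncccc3)c2)n1.c1c[nH:5][c:1](=[O:6])cc1>>n12c(ccc(-c3ncccc3)c2)nc(c1)[C@](OCC(F)(F)F)([NH:3]CCC)[OH:9].c1cc[n:5][c:1](c1)[OH:6]`.

The forecaster thought of the pyridone as a shuttle working on both charged ends of the adduct at once. What does that mean for the atoms? You can read it off the labels. In the reactants, N3 is a positively charged nitrogen bearing H3, O9 is a negatively charged oxygen on the same carbon as N3, and the pyridone carries H5 on N5. In the products, the former H5 is bonded to O9 and the former H3 is bonded to O6. Two bonds form, O9-H5 and H3-O6, and two break, N3-H3 and N5-H5.

How high should the barrier be? The forecaster reasoned that charge separation across a single carbon should be very costly in the gas phase. It expected the neutralising of both charges to release a great deal of energy, easily outweighing the supposed cost of moving to the pyridine tautomer, which it mistook for the less favoured one; in the gas phase that tautomer is slightly more stable than the pyridone. The forecaster reasoned that the trifluoroethoxy group and the electron-poor heteroaryl ring should weaken the alkoxide somewhat, and that this should add some barrier. The forecaster concluded that the barrier would be mainly the cost of compressing the ring of the partners and moving the heavy atoms closer.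

And the lengths? The forecaster judged the alkoxide to be the strongest base present, so H5 should move first. It expected O9-H5 to be well formed at the transition state. The forecaster reasoned that the ammonium proton should then be pulled toward O6 as the pyridone became anion-like. It expected N3-H3 to be clearly stretched beyond its normal length and not fully broken.

Now to the calculation. In kind, the step is a proton relay by way of 2-pyridone which converts a zwitterionic tetrahedral adduct into the neutral form. Energies and geometries rest on OrbMol v2 (a neural network potential). Energies are gas-phase electronic energy, counted from the reactant-side minimum; at the start of the path the molecules lie together as one complex.

What separates the two sides in energy? The calculation reports a reaction energy of -2.7 kcal/mol from start to end of the path, where the products remain together as one complex. At this level, and from complex to complex, that is a smaller release of energy than the forecaster expected. And how high is the saddle point? You get a barrier that comes to 5.8 kcal/mol. The blind forecast of 3.0 kcal/mol for the barrier came out 2.8 kcal/mol too low. Just one starting arrangement and conformer of the partners was followed.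

Now to the bonds at the transition state. The Wiberg bond orders are those of GFN2-xTB. How far have they come? Among the bonds that break, the saddle point has N3-H3 with a bond order of 0.52 at the transition state and N5-H5 with a bond order of 0.43. Among the bonds that form, you find O9-H5 with a bond order of 0.44 and H3-O6 with a bond order of 0.35. The pyridone contributes O6-C1 with a bond order of 1.34.

Which distances go with these orders? For the pyridone's nitrogen, the reactant side has N5-H5 of length 1.05 Å in the path's first minimum, and the saddle point has an N5-H5 separation of 1.28 Å at the saddle point. For the pyridone's oxygen, the product side has H3-O6 at 0.99 Å in the path's last minimum, and the saddle point has H3-O6 measuring 1.29 Å at the saddle.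

What about the oxygen that receives H5? The product side has an O9-H5 distance of 1.00 Å at the end of the path, and the saddle point has an O9-H5 distance of 1.20 Å at the transition state. The guess of 1.15 Å for O9-H5 proved 0.05 Å too short. H3-O6 in the transition structure, 1.29 Å, is longer than O9-H5, 1.20 Å.

That leaves the ammonium nitrogen. The reactant side has an N3-H3 length of 1.05 Å at the path's start, and the saddle point has N3-H3 of length 1.21 Å in the transition state. The forecast of 1.22 Å for N3-H3 came out 0.01 Å too long. The potential approximates ωB97M-V/def2-TZVPD. To match DFT on similar steps, the energy of the saddle point was lowered by three tenths of a kcal/mol. Electronic energies hold no zero-point energy, while a hydrogen moves in this step.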